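Right, I read the drawing first. Two molecules stand on the left, and I take the reaction as drawn. `COC[Se:4]C.C1CC1[C:1](=[O:2])[O:6][OH:3]>>COC[Se@@:4](C)=[O:3].C1CC1[C:1]([OH:2])=[O:6]` In the first molecule, Se4 carries a methyl group and a methoxymethyl group. The second molecule holds a three-membered carbon ring. That ring carries C1. C1 has O2 as its carbonyl oxygen and a single bond to O6. O6 is joined to O3, and O3 carries H3. So the oxygen-oxygen link O3-O6 stands right next to the carbonyl group, and H3 stands at the outer end of the chain.

The step drawn here, read from left to right, is an oxidation of a selenide to the selenoxide by a peracid.

On the right, O3 stands on Se4 and the former H3 stands on O2. I count what that takes. Se4-O3 forms. H3-O2 forms. O3-H3 breaks. O3-O6 breaks. C1-O2 drops to a single bond and O6-C1 rises to a double bond. Two matters stay open for me: where the transition state lies, and in what order the bonds change.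

I fix the terms now. The setting, unless another is named: electronic energy, B3LYP-D3(BJ)/def2-SVP, the gas phase, with a barrier measured from the complex of the two partners. The bond orders are of Wiberg's kind, in the IAO basis and the charges are IAO charges.

I walk the path from the reactant end. My eye stays on O3 and H3. Once 2% of the stretch of the path in which the bonds change lies behind, the electronic energy at B3LYP-D3(BJ)/def2-SVP in the gas phase has come to 6.3 kcal/mol above the complex of the two partners; Se4-O3 measures 2.63 Å (bond order 0.09), H3-O2 measures 1.81 Å (0.08), O3-H3 measures 0.99 Å (0.75), O3-O6 measures 1.47 Å (0.89).

Where does the transition state lie? The transition state is reached at 38% of the stretch of the path in which the bonds change. I stay with Se4 and O6 at that place. Once 38% of the stretch of the path in which the bonds change lies behind, the electronic energy at B3LYP-D3(BJ)/def2-SVP in the gas phase has come to 10.9 kcal/mol above the complex of the two partners; Se4-O3 measures 2.27 Å (bond order 0.42), H3-O2 measures 1.71 Å (0.12), O3-H3 measures 1.00 Å (0.74), O3-O6 measures 1.80 Å (0.54). The climb to this top comes out as a barrier of 10.9 kcal/mol at B3LYP-D3(BJ)/def2-SVP in the gas phase, in electronic energy, above the complex of the two partners. Right beside it I set a barrier of 19.3 kcal/mol at ωB97M-V/def2-TZVP//B3LYP-D3(BJ)/def2-SVP in the gas phase, in electronic energy, above the complex of the two partners.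

How far have the four bonds come at the transition state? At the transition state the four forming and breaking bonds stand, on average, at 25% of their change in bond order; under 40% counts as early and over 60% as late, so it is early; the per cent of the stretch measures something else, the place on the way.

Do the bonds change together or one after the other? Along the path H3-O2 lags behind O3-O6, and along the path O3-H3 lags behind Se4-O3.

Where do O3-O6 and Se4-O3 reach the middle of their change? O3-O6 is half changed at 43% of the stretch of the path in which the bonds change, and Se4-O3 is half changed at 52% of that stretch.

And the two bonds at H3? H3-O2 is half changed at 90% of that stretch, and O3-H3 is half changed at 91% of that stretch. Along the path H3-O2 and O3-H3 change together. The path runs in one stage.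

The point at 38% of the stretch of the path in which the bonds change is not the path's end: its energy stands 47.4 kcal/mol above the minimum at the product end of the path. The calculation assigns the step a -36.5 kcal/mol reaction energy at B3LYP-D3(BJ)/def2-SVP in the gas phase, in electronic energy, between the minima at the two ends of the path.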